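`C=[C:3]([O:7]C)/[CH:4]=[C:9](\N)O`

Student: How high is the barrier of this methoxy shift, and what does each level of theory make of it?

Tutor: Start with the ring of atoms in which the bonds change: C3, C4, C9 and O7 form a ring of four atoms at the saddle point. The whole step reads `C=[C:3]([O:7]C)/[CH:4]=[C:9](\N)O>>C=[C:3]=[CH:4][C:9](N)(O)[O:7]C`. In the reactant `C=[C:3]([O:7]C)/[CH:4]=[C:9](\N)O` the methoxy oxygen O7 is bonded to C3, and C3 is joined by a single bond to C4, which in turn holds a double bond to C9, the carbon that bears the amino and the hydroxy group. In the product `C=[C:3]=[CH:4][C:9](N)(O)[O:7]C` the oxygen has changed its place. C9-O7 forms and C3-O7 breaks. C9-C4 drops to a single bond, and C3-C4 rises to a double bond. C3 already carries a double bond to the terminal methylene carbon, so in the product it stands between two double bonds, while C9 ends with four single bonds.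

The saddle point and the minima on both sides of it were optimised at B3LYP-D3(BJ)/def2-SVP; every other level adds an energy on those same structures. Before any energy, the convention: what follows is electronic energy at B3LYP-D3(BJ)/def2-SVP in the gas phase wherever nothing else is named, with each barrier counted from the minimum at the reactant end of the path.

What is open, then? How high is the climb to the saddle point at the level of the optimisation? What do the other three levels give for it? Which way, and by how much, does each differ from the optimisation's own level?

For the methoxy shift, the barrier in electronic energy above the minimum at the reactant end of the path in the gas phase, always with the saddle point and the minima on both sides as optimised at B3LYP-D3(BJ)/def2-SVP, comes to 63.0 kcal/mol at B3LYP-D3(BJ)/def2-SVP, 64.0 kcal/mol at B3LYP/def2-SVP, 68.2 kcal/mol at M06-2X/def2-TZVP and 63.6 kcal/mol at ωB97M-V/def2-TZVP.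

The reaction energy is a separate matter. At the level of the optimisation the step has a reaction energy of 25.6 kcal/mol in electronic energy between the minima at the two ends of the path at B3LYP-D3(BJ)/def2-SVP in the gas phase. Next stands a reaction energy of 26.0 kcal/mol in electronic energy between the minima at the two ends of the path at B3LYP/def2-SVP//B3LYP-D3(BJ)/def2-SVP in the gas phase. The third level yields a reaction energy of 21.6 kcal/mol in electronic energy between the minima at the two ends of the path at M06-2X/def2-TZVP//B3LYP-D3(BJ)/def2-SVP in the gas phase. The fourth returns a reaction energy of 20.9 kcal/mol in electronic energy between the minima at the two ends of the path at ωB97M-V/def2-TZVP//B3LYP-D3(BJ)/def2-SVP in the gas phase.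

Now the shifts of the barrier, in the same order of levels. Set against B3LYP-D3(BJ)/def2-SVP, B3LYP/def2-SVP//B3LYP-D3(BJ)/def2-SVP moves the barrier, counted from the minimum at the reactant end of the path, by 1.0 kcal/mol, which counts as about the same, both in electronic energy in the gas phase. Set against B3LYP-D3(BJ)/def2-SVP, M06-2X/def2-TZVP//B3LYP-D3(BJ)/def2-SVP raises the barrier, counted from the minimum at the reactant end of the path, by 5.2 kcal/mol, both in electronic energy in the gas phase. Set against B3LYP-D3(BJ)/def2-SVP, ωB97M-V/def2-TZVP//B3LYP-D3(BJ)/def2-SVP moves the barrier, counted from the minimum at the reactant end of the path, by 0.5 kcal/mol, which counts as about the same, both in electronic energy in the gas phase.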